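Start with the anion on the board, `CN(C)C(=O)c1cc[c:2]2c(c1)[c:10]([C:1](=[O:5])[O-:8])[n:4][o:3]2`. What do you see? A five-membered ring containing nitrogen and oxygen, fused to a benzene ring. Now go round the atoms that matter. C10 belongs to that ring, is double-bonded to N4 and carries the carboxylate carbon C1, with its two oxygens O5 and O8. The formal negative charge stands on O8. N4 is bonded to O3, and O3 is bonded to C2 of the benzene ring. The dimethylamide group stands on the ring carbon para to C2. Here is the whole change as drawn: `CN(C)C(=O)c1cc[c:2]2c(c1)[c:10]([C:1](=[O:5])[O-:8])[n:4][o:3]2>>CN(C)C(=O)c1cc[c:2]([O-:3])c([C:10]#[N:4])c1.[C:1](=[O:5])=[O:8]`.

Read the two sides against each other. Two bonds break, C1-C10 and N4-O3. C10-N4 rises to a triple bond, and that is your cyano group. O8-C1 rises to a double bond, and carbon dioxide leaves. The formal negative charge now stands on O3. As drawn, from left to right, this step is a Kemp decarboxylation, in which a 1,2-benzisoxazole-3-carboxylate loses carbon dioxide as the N-O bond breaks, drawn as one step.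

What is still open? How high is the barrier of this step? Does that figure stay put when you keep the structures and swap the method? How does it respond to the surrounding medium? And where does the step end up in energy?

Before any figure, you need to know what it counts. Energies are given in electronic energy at ωB97M-V/def2-TZVP//B3LYP-D3(BJ)/ma-def2-SVP (with p functions on hydrogen) in a conductor-like polarizable continuum model of acetonitrile and a barrier is counted from the reactant at its lowest located minimum, unless something else is named; the geometries were optimised in that medium too. Now the height. The calculation gives this step a 27.5 kcal/mol barrier at ωB97M-V/def2-TZVP//B3LYP-D3(BJ)/ma-def2-SVP (with p functions on hydrogen) in a conductor-like polarizable continuum model of acetonitrile, in electronic energy, above the reactant at its lowest located minimum.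

Can you quote another figure for the same saddle point? Try it. Keep the structures exactly as they are and change the energy method. With the saddle point and the minima on both sides kept as optimised at B3LYP-D3(BJ)/ma-def2-SVP (with p functions on hydrogen), the barrier in electronic energy above the reactant at its lowest located minimum in a conductor-like polarizable continuum model of acetonitrile comes to 19.8 kcal/mol at B3LYP-D3(BJ)/ma-def2-SVP (with p functions on hydrogen), 16.9 kcal/mol at B3LYP-D3(BJ)/def2-TZVP, 28.4 kcal/mol at M06-2X/def2-TZVP and 27.5 kcal/mol at ωB97M-V/def2-TZVP.

Now the surrounding medium: what does it do to the barrier? Take three media in turn. For the first, the barrier, counted from the reactant at its lowest located minimum, rises by 9.6 kcal/mol on the way from the gas phase into a conductor-like polarizable continuum model of dichloromethane, at B3LYP-D3(BJ)/ma-def2-SVP (with p functions on hydrogen), both on the geometries optimised in a conductor-like polarizable continuum model of acetonitrile, in electronic energy. For the second, the barrier, counted from the reactant at its lowest located minimum, rises by 10.5 kcal/mol on the way from the gas phase into a conductor-like polarizable continuum model of acetonitrile, at B3LYP-D3(BJ)/ma-def2-SVP (with p functions on hydrogen), both on the geometries optimised in a conductor-like polarizable continuum model of acetonitrile, in electronic energy. For the third, the barrier, counted from the reactant at its lowest located minimum, rises by 10.7 kcal/mol on the way from the gas phase into a conductor-like polarizable continuum model of water, at B3LYP-D3(BJ)/ma-def2-SVP (with p functions on hydrogen), both on the geometries optimised in a conductor-like polarizable continuum model of acetonitrile, in electronic energy.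

Where does the step lead? The step shows a -26.6 kcal/mol reaction energy at ωB97M-V/def2-TZVP//B3LYP-D3(BJ)/ma-def2-SVP (with p functions on hydrogen) in a conductor-like polarizable continuum model of acetonitrile, in electronic energy, between the minima at the two ends of the path. The same step shows a -25.1 kcal/mol reaction energy at B3LYP-D3(BJ)/ma-def2-SVP (with p functions on hydrogen) in a conductor-like polarizable continuum model of acetonitrile, in electronic energy, between the minima at the two ends of the path.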